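Let us start with what the drawing gives us, before any energy. Here is the methoxy member with its atoms labelled: `CO[C:9]1=[CH:2][C@H:1]2[O:5][C:4](=O)[C@@H:8]1[C:10](OC)=[C:11]2C`. The ring of six carbons runs C1, C2, C9, C8, C10, C11, and a bridge of O5 and the carbonyl carbon C4 spans it from C1 to C8. C9, beside C8, bears a methoxy group of its own, and C11, beside C1, bears a methyl group. C10, also beside C8, bears the group we vary: methoxy here and bromo in the second member, `CO[C:9]1=[CH:2][C@H:1]2[O:5][C:4](=O)[C@@H:8]1[C:10](Br)=[C:11]2C`. Everything else in the two structures is the same. The reaction as drawn is `CO[C:9]1=[CH:2][C@H:1]2[O:5][C:4](=O)[C@@H:8]1[C:10](OC)=[C:11]2C>>CO[c:9]1[cH:2][cH:1][c:11](C)[c:10](OC)[cH:8]1.O=[C:4]=[O:5]`, and the bromo member is drawn the same way. Two bonds break, C8-C4 and C1-O5, carbon dioxide departs, and the six carbons stay behind as a benzene ring. So the varied group sits on no atom that loses a bond; it sits one bond away from C8, which does.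

From these structures the forecaster pictured positive character spread over C1, C11 and C10 as the bonds go. It reasoned that a methoxy group on C10 would donate into that positive end and stabilise it. It expected a bromo group to offer that cationic portion little help. The forecaster concluded that the methoxy member should have the lower barrier, and it guessed a size for the gap.

What follows is electronic energy at ωB97M-V/def2-TZVP on geometries from B3LYP-D3(BJ)/def2-SVP in the gas phase wherever nothing else is named, with each barrier counted from the reactant at its lowest located minimum. The blind forecast that the methoxy member would have the lower barrier holds: the barrier in electronic energy above the reactant at its lowest located minimum at ωB97M-V/def2-TZVP//B3LYP-D3(BJ)/def2-SVP in the gas phase for the bromo member, 18.5 kcal/mol, is higher than that for the methoxy member, 13.9 kcal/mol. As for the size of the gap, the blind forecast of 2.0 kcal/mol for the gap by which the methoxy member would lie below the other, both barriers taken in electronic energy above the reactant at its lowest located minimum at ωB97M-V/def2-TZVP//B3LYP-D3(BJ)/def2-SVP in the gas phase, came out 2.6 kcal/mol too small. Set side by side, the barrier in electronic energy above the reactant at its lowest located minimum at ωB97M-V/def2-TZVP//B3LYP-D3(BJ)/def2-SVP in the gas phase of the bromo member lies 4.6 kcal/mol above that of the methoxy member.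

Now we take each transition state, one bond at a time. The bond orders are of Wiberg's kind, in the IAO basis, at B3LYP-D3(BJ)/def2-SVP. The group on C10 stands beside C8, and the bond to ask about now is C8-C4. C8-C4 at the transition state of the bromo member, 1.71 Å, is longer than that bond at the transition state of the methoxy member, 1.66 Å. The share of its change in bond order that C8-C4 has made at the transition state of the bromo member, 23%, is larger than that at the transition state of the methoxy member, 17%.

The path from C10 to C1 runs through C11, and the other breaking bond is C1-O5. C1-O5 at the transition state of the methoxy member, 1.92 Å, is shorter than that bond at the transition state of the bromo member, 1.96 Å. The share of its change in bond order that C1-O5 has made at the transition state of the methoxy member, 47%, and that at the transition state of the bromo member, 52%, are about the same.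

Now we read each member's own pair of bonds. At the transition state of the methoxy member, C8-C4 is less advanced than C1-O5, and at the transition state of the bromo member, C1-O5 is further along than C8-C4. The transition state is early in both members.

Where does the step end? Both members end at carbon dioxide and a benzene ring. The reaction energy in electronic energy between the separate, relaxed molecules of the two sides at ωB97M-V/def2-TZVP//B3LYP-D3(BJ)/def2-SVP in the gas phase for the methoxy member, -43.3 kcal/mol, is lower than that for the bromo member, -40.4 kcal/mol. A second pair of barriers goes on the board: the barrier in electronic energy above the reactant at its lowest located minimum at B3LYP-D3(BJ)/def2-SVP in the gas phase for the bromo member, 13.7 kcal/mol, is higher than that for the methoxy member, 9.8 kcal/mol.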